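Which groups sit on the atoms that react? The drawing settles that: `[N-:9]=[N+:2]=[O:5].C[C:6](C)=[CH:1][N+](=O)[O-]>>C[C:6]1(C)[O:5][N:2]=[N:9][C@H:1]1[N+](=O)[O-]`. C1 carries the nitro group and one hydrogen, and C6 beside it carries two methyl groups. The other molecule, `[N-:9]=[N+:2]=[O:5]`, is a bare chain of N9, N2 and O5 with no substituent. What must change can also be read off. O5-C6 and N9-C1 are the two bonds that form. C6-C1 drops to a single bond, and O5-N2 drops to a single bond. The product `CC1(C)ON=N[C@H]1[N+](=O)[O-]` holds a ring of five atoms, and the nitro group and both methyl groups stay on their carbons. As drawn, from left to right, this step is a 1,3-dipolar cycloaddition of nitrous oxide to an alkene.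

What does closing that ring cost? The drawing holds no height, so only an argument can stand here for now. The forecaster judged the three-atom molecule a sluggish partner with a strongly stabilised pi system. It expected that molecule to bend considerably on its way to the ring. It reasoned that the nitro group on C1 would lower the acceptor orbital of the alkene and temper the barrier somewhat.

And the other end of the path? The forecaster reasoned that two new single bonds would replace the carbon-carbon pi bond. It expected the three-atom unit to give up considerable stabilisation and the ring to keep a weak nitrogen-oxygen single bond. The forecaster concluded that the step would be moderately downhill.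

A test of these arguments needs a stated energy and a stated zero. What follows is electronic energy at ωB97M-V/def2-TZVP on geometries from B3LYP-D3(BJ)/def2-SVP in the gas phase, with each barrier counted from the separated molecules, wherever nothing else is named.

How high, then, does the saddle point stand? It comes out at a barrier of 30.1 kcal/mol in electronic energy above the separated molecules at ωB97M-V/def2-TZVP//B3LYP-D3(BJ)/def2-SVP in the gas phase. As to that height, the blind forecast of 29.0 kcal/mol for the barrier in electronic energy above the separated molecules at ωB97M-V/def2-TZVP//B3LYP-D3(BJ)/def2-SVP in the gas phase was 1.1 kcal/mol too low, which counts as a hit.

Does the height belong to one method alone? The geometries stay fixed for this question, and only the energy evaluation changes. On the geometries optimised at B3LYP-D3(BJ)/def2-SVP, the saddle point's and those of the minima on both sides, the barrier in electronic energy above the separated molecules in the gas phase comes to 25.8 kcal/mol at B3LYP-D3(BJ)/def2-SVP, 28.1 kcal/mol at M06-2X/6-31G(d), 29.9 kcal/mol at ωB97X-D/def2-SVP and 30.1 kcal/mol at ωB97M-V/def2-TZVP. What does each move away from the geometry's own level amount to? In electronic energy in the gas phase, the change from B3LYP-D3(BJ)/def2-SVP to M06-2X/6-31G(d)//B3LYP-D3(BJ)/def2-SVP raises the barrier, counted from the separated molecules, by 2.3 kcal/mol. In electronic energy in the gas phase, the change from B3LYP-D3(BJ)/def2-SVP to ωB97X-D/def2-SVP//B3LYP-D3(BJ)/def2-SVP raises the barrier, counted from the separated molecules, by 4.1 kcal/mol.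

One question on the surroundings remains: what does a continuum do to the saddle point and its reactants? Two media were tried, each with two models. The barrier, counted from the separated molecules, rises by 1.1 kcal/mol on the way from the gas phase into a conductor-like polarizable continuum model of acetonitrile, at B3LYP-D3(BJ)/def2-SVP, in electronic energy. The barrier, counted from the separated molecules, moves by 0.4 kcal/mol on the way from the gas phase into the SMD (solvation model based on density) continuum model of acetonitrile, at B3LYP-D3(BJ)/def2-SVP, in electronic energy: the two values count as about the same. The barrier, counted from the separated molecules, moves by 0.7 kcal/mol on the way from the gas phase into a conductor-like polarizable continuum model of toluene, at B3LYP-D3(BJ)/def2-SVP, in electronic energy: the two values count as about the same. The barrier, counted from the separated molecules, moves by 0.1 kcal/mol on the way from the gas phase into the SMD (solvation model based on density) continuum model of toluene, at B3LYP-D3(BJ)/def2-SVP, in electronic energy: the two values count as about the same.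

Where does the step lead? The ring closure comes with a reaction energy that comes to -6.5 kcal/mol in electronic energy between the minima at the two ends of the path at ωB97M-V/def2-TZVP//B3LYP-D3(BJ)/def2-SVP in the gas phase. The geometry's own level reports a reaction energy that comes to 0.7 kcal/mol in electronic energy between the minima at the two ends of the path at B3LYP-D3(BJ)/def2-SVP in the gas phase. The step also carries a reaction energy that comes to -9.5 kcal/mol in electronic energy between the separate, relaxed molecules of the two sides at ωB97M-V/def2-TZVP//B3LYP-D3(BJ)/def2-SVP in the gas phase. The blind forecast of -12.0 kcal/mol for the reaction energy in electronic energy between the separate, relaxed molecules of the two sides at ωB97M-V/def2-TZVP//B3LYP-D3(BJ)/def2-SVP in the gas phase was 2.5 kcal/mol too low.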